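Both reactions start from a four-membered ring with one nitrogen atom and one carbon-nitrogen double bond, and both end in an open chain. The atoms that react carry the same labels in the two cases. The 4-nitrophenyl member runs `O=[N+]([O-])c1ccc([C@H:4]2[CH2:6][CH:5]=[N:8]2)cc1>>O=[N+]([O-])c1ccc(/[CH:4]=[N:8]/[CH:5]=[CH2:6])cc1`, and the 4-fluorophenyl member runs `Fc1ccc([C@@H:4]2[CH2:6][CH:5]=[N:8]2)cc1>>Fc1ccc(/[CH:4]=[N:8]/[CH:5]=[CH2:6])cc1`. In each, C6-C4 breaks, C6-C5 rises to a double bond, N8-C4 rises to a double bond and C5-N8 drops to a single bond.

The one change lies in the group on C4. That carbon bears a phenyl ring, and at the far end of this ring, opposite the ring carbon joined to C4, stands a nitro group in one member and a fluorine atom in the other. C4 loses its bond to C6 and is therefore a reacting atom. The varied group stands further off, with the whole phenyl ring between it and C4. Nothing in the four-membered ring itself has been touched.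

Two questions are open. How high is the barrier in each member? And does the transition state differ at the atoms that react?

For the energies, what follows is electronic energy at ωB97M-V/def2-TZVP on geometries from B3LYP-D3(BJ)/def2-SVP in the gas phase wherever nothing else is named, with each barrier counted from the reactant at its lowest located minimum. From the 4-fluorophenyl member to the 4-nitrophenyl member the barrier in electronic energy above the reactant at its lowest located minimum at ωB97M-V/def2-TZVP//B3LYP-D3(BJ)/def2-SVP in the gas phase goes up by 1.5 kcal/mol, from 29.4 kcal/mol to 30.9 kcal/mol.

Now the transition states. The bond orders are of Wiberg's kind, in the IAO basis and the charges are IAO charges, at B3LYP-D3(BJ)/def2-SVP. The bond to ask about is C6-C4, the only bond that breaks, with one of its ends on the carbon that bears the varied group. How far has this bond changed in each member, and what charge stands on each of its two ends? The transition state is central in both members. Set side by side, the two members are about the same in the share of its change in bond order that C6-C4 has made, the charge on C6 and the charge on C4, all at the transition state.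

Where does each step end? The ring has opened to `[CH2:6]=[CH:5]/[N:8]=[CH:4]/c1ccc([N+](=O)[O-])cc1` in one member and to `[CH2:6]=[CH:5]/[N:8]=[CH:4]/c1ccc(F)cc1` in the other, each with the group on C4 now joined to a carbon-nitrogen double bond. Between the two sides, the reaction energy in electronic energy between the separate, relaxed molecules of the two sides at ωB97M-V/def2-TZVP//B3LYP-D3(BJ)/def2-SVP in the gas phase for the 4-fluorophenyl member, -9.6 kcal/mol, is lower than that for the 4-nitrophenyl member, -8.2 kcal/mol.

One further pair of barriers belongs beside the first, and here the barrier in electronic energy above the reactant at its lowest located minimum at B3LYP-D3(BJ)/def2-SVP in the gas phase for the 4-fluorophenyl member, 25.5 kcal/mol, is lower than that for the 4-nitrophenyl member, 26.7 kcal/mol.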